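I start with the ring in which the bonds change. At the saddle point the reacting atoms form a ring of four atoms. I read them off the labelled reactant `C/[C:2](N)=[N:8]/[NH:3][N:6]=[O:1]`. C2 is joined to N8. N8 is joined to N3. N3 is joined to N6. N6 carries O1.

Now the product, `C[C:2]1(N)[O:1][n:6]2[n:8]1[nH:3]2`. What has to happen to get there? C2-O1 forms. N6-N8 forms. That makes two new bonds, and no bond of the drawing breaks. C2-N8 drops to a single bond. N6-O1 drops to a single bond. The methyl group and the amino group stay on C2 throughout. The hydrogen stays on N3.

I check the rings of the drawn product. O1, C2, N8 and N6 close a four-membered ring. N3, N6 and N8 close a three-membered ring. The two share the new nitrogen-nitrogen bond. So an open chain turns into a bicycle in one step.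

Now I need energies, and I fix the convention before any of them: unless something else is named, an energy here is an electronic energy at B3LYP-D3(BJ)/def2-SVP in the gas phase, and a barrier is counted from the minimum at the reactant end of the path. The saddle point and the minima on both sides were optimised at B3LYP-D3(BJ)/def2-SVP. Every other level is a single point on those structures.

My questions are plain. How high is the barrier at the level that found the structures? What does each of the other levels make of it? How much does the number move from one level to the next?

I take the levels by name, one after another. The answer to the barrier questions comes in a single sweep: keeping the structures of the saddle point and of the minima on both sides as B3LYP-D3(BJ)/def2-SVP gave them, the barrier in electronic energy above the minimum at the reactant end of the path in the gas phase is 75.7 kcal/mol at B3LYP-D3(BJ)/def2-SVP, 76.0 kcal/mol at B3LYP/def2-SVP, 70.8 kcal/mol at M06-2X/def2-TZVP and 68.6 kcal/mol at ωB97M-V/def2-TZVP.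

Next, the reaction energies, in the same order. For the level of the structures the calculation returns a reaction energy of 60.2 kcal/mol in electronic energy between the minima at the two ends of the path at B3LYP-D3(BJ)/def2-SVP in the gas phase. With the dispersion term left off I get a reaction energy of 60.0 kcal/mol in electronic energy between the minima at the two ends of the path at B3LYP/def2-SVP//B3LYP-D3(BJ)/def2-SVP in the gas phase. Then comes a reaction energy of 46.4 kcal/mol in electronic energy between the minima at the two ends of the path at M06-2X/def2-TZVP//B3LYP-D3(BJ)/def2-SVP in the gas phase. The fourth level yields a reaction energy of 46.0 kcal/mol in electronic energy between the minima at the two ends of the path at ωB97M-V/def2-TZVP//B3LYP-D3(BJ)/def2-SVP in the gas phase.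

Now the shifts of the barrier. As for the dispersion term, at B3LYP-D3(BJ)/def2-SVP, in electronic energy, the D3(BJ) dispersion term moves the barrier, counted from the minimum at the reactant end of the path, by 0.3 kcal/mol, which counts as about the same. Then the next level by name: set against B3LYP-D3(BJ)/def2-SVP, M06-2X/def2-TZVP//B3LYP-D3(BJ)/def2-SVP lowers the barrier, counted from the minimum at the reactant end of the path, by 4.9 kcal/mol, both in electronic energy in the gas phase. And the remaining one: set against B3LYP-D3(BJ)/def2-SVP, ωB97M-V/def2-TZVP//B3LYP-D3(BJ)/def2-SVP lowers the barrier, counted from the minimum at the reactant end of the path, by 7.1 kcal/mol, both in electronic energy in the gas phase.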